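The bonds to make in `O=C[C:9]#[N+:7][S-:8].CC[C:4]#[C:6]C(=O)OC>>CC[c:4]1[c:9](C=O)[n:7][s:8][c:6]1C(=O)OC` are C9-C4 and S8-C6, and the drawing breaks none. As drawn, from left to right, this step is a 1,3-dipolar cycloaddition of a nitrile sulfide to an alkyne.

What does each molecule bring to those bonds? In `O=C[C:9]#[N+:7][S-:8]`, C9 carries a formyl group and is triple-bonded to N7, which bears a positive formal charge. N7 is bonded to S8, which bears a negative formal charge. C9 and S8 are the two ends that react.

And the alkyne? In `CC[C:4]#[C:6]C(=O)OC`, a triple bond joins C4 and C6. C4 carries an ethyl group, and C6 carries a methyl ester group through its carbonyl carbon. C9 meets the ethyl-bearing carbon C4, and S8 meets the ester-bearing carbon C6.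

What does the product look like? In `CC[c:4]1[c:9](C=O)[n:7][s:8][c:6]1C(=O)OC`, C4, C9, N7, S8 and C6 make up a five-membered ring, and N7 and S8 are uncharged as drawn. The triple bonds C9-N7 and C4-C6 of the two reactants are ring bonds there.

Nothing was optimised in a solvent model: the gas-phase geometries are kept, and the energy in such a model is computed on them as they are; barriers are heights above the separated molecules; the barriers told here are electronic energies, all at B3LYP-D3(BJ)/def2-SVP. This step's barrier stands at 3.5 kcal/mol in the gas phase and at 5.3 kcal/mol in a conductor-like polarizable continuum model of toluene, and the shift is +1.8 kcal/mol. Taking the 413 counted steps of the class together, the shifts centre on a median of +1.3 kcal/mol, with eight of ten inside +1.0 kcal/mol to +2.0 kcal/mol; this step is one of the counted; it lies within that span. For a further step that belongs to this class, the barrier in the conductor-like model of toluene is estimated as the one in the gas phase plus 1.3 kcal/mol, plus or minus 0.7 kcal/mol, the span's greatest distance from the median; the margin speaks of the shift alone and leaves open whether the continuum model is right; more than half of the median shift is margin here (0.7 kcal/mol of 1.3 kcal/mol): the direction carries to a further step, the size much less so. Worked through for this step, 3.5 kcal/mol plus 1.3 kcal/mol equals 4.8 kcal/mol, and the calculation in the conductor-like model of toluene has 5.3 kcal/mol; the gap, 0.5 kcal/mol, lies inside the margin; the barrier in the gas phase, left as it is, lies 1.8 kcal/mol from the value computed in the conductor-like model of toluene.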